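Student: How high is the barrier for moving a ring hydrogen of `Cn1cccc1N` to the neighbouring carbon, and what does the transition state look like?

Tutor: Let us start where a forecaster started who saw nothing but the drawn structures. The forecaster thought at once of a hydrogen shift between two adjacent ring carbons. Here is the labelled reaction: `C[n:7]1[cH:9][cH:3][cH:6][c:4]1N>>C[N:7]1[CH:9]=[C-:3][CH2:6][C+:4]1N`. H3 begins on C3. In the product it stands on C6, the ring carbon next to C3. So C3-H3 breaks and C6-H3 forms, and the three reacting atoms make up a ring of three at the transition state. The product is drawn with a negative formal charge on C3 and a positive one on C4, the carbon that carries the amino group and is bonded to N7.

Now the reasoning toward the barrier. The forecaster reasoned that the product would give up the cyclic pi system of the reactant. It reasoned that the separated charges would add to the cost, so that the product should lie high above the reactant. The forecaster pictured a three-centre arrangement that would offer the migrating hydrogen poor orbital overlap. A very high barrier was therefore expected.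

Next, the look of the saddle point. The forecaster argued that a step with so costly a product should have a late transition state. The hydrogen was expected to be closer to C6 than to C3, with the breaking bond stretched and the forming bond the shorter of the two.

Then the calculation. Start with geometry. H3 leaves from C3-H3 measuring 1.09 Å at the reactant end of the path. At the saddle point the calculation gives 1.23 Å for C6-H3 and 1.38 Å for C3-H3 at the transition state. The journey of H3 ends with C6-H3 measuring 1.11 Å at the product end of the path. The motion across the saddle point appears as a single imaginary frequency of 1080i cm-1.

For the electronic side a convention is needed: by bond order is meant the Wiberg bond order in the IAO basis, by charge the IAO charge, at B3LYP-D3(BJ)/def2-SVP. On that footing the calculation gives C6-H3 with a bond order of 0.53 at the transition state and C3-H3 with a bond order of 0.35. The migrating atom carries a charge of 0.26 e on H3, and its old partner has a charge of -0.41 e on C3. As for the course of the path, along the path the bonds change in one stage.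

Now your question about the height. A word on conventions comes beforehand: energies are given in electronic energy at M06-2X/def2-TZVP//B3LYP-D3(BJ)/def2-SVP in the gas phase, unless something else is named, and a barrier is counted from the minimum at the reactant end of the path. The calculation gives a barrier of 80.6 kcal/mol in electronic energy above the minimum at the reactant end of the path at M06-2X/def2-TZVP//B3LYP-D3(BJ)/def2-SVP in the gas phase. For the whole step it gives a reaction energy of 65.9 kcal/mol in electronic energy between the minima at the two ends of the path at M06-2X/def2-TZVP//B3LYP-D3(BJ)/def2-SVP in the gas phase.

That leaves the guesses, one at a time. On the height: the blind forecast of 75.0 kcal/mol for the barrier in electronic energy above the minimum at the reactant end of the path at M06-2X/def2-TZVP//B3LYP-D3(BJ)/def2-SVP in the gas phase came out 5.6 kcal/mol too low. On the position of the saddle point: the blind forecast that the transition state would be late holds: the saddle point is late. On the new bond: the blind forecast of 1.28 Å for C6-H3 at the transition state came out 0.05 Å too long, which counts as a hit. On the old bond: the forecast of 1.40 Å for C3-H3 came out 0.02 Å too long, which counts as a hit.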